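`C[CH:2]([N:9]=[O:8])[CH2:6]O`

Bonds to make and break, C6-N9 and C2-C6, in `C[CH:2]([N:9]=[O:8])[CH2:6]O>>C/[CH:2]=[N+:9](\[O-:8])[CH2:6]O`. Sorted by what happens to the bonds, this step stands with steps that start from one molecule, from a public data set, recomputed alike, in which likewise a carbon-nitrogen bond forms, a carbon-carbon bond breaks, a carbon-nitrogen single bond becomes a double bond and a nitrogen-oxygen double bond becomes a single bond. The class takes in which changing bonds share an atom and leaves out all else in a structure; in size the members go up to 9 non-hydrogen atoms.

The reactant is a nitroso alcohol, an open chain of three carbons. C2 is the middle carbon, and it bears a methyl group, one hydrogen, C6 and N9. C6 is a methylene carbon carrying a hydroxyl group, the two together making a hydroxymethyl group. N9 has a single bond to C2 and a double bond to O8, and neither atom has a formal charge. C2 and N9 are neighbours in the reactant, and the hydroxymethyl group shifts from the one to the other: C2-C6 breaks and C6-N9 forms. In the same step C2-N9 rises to a double bond and N9-O8 drops to a single bond. At the saddle point C2, C6 and N9 form a three-membered ring, with O8 outside it. Reactant and product are isomers. The product is a nitrone: C2 now bears only the methyl group and one hydrogen besides N9, N9 bears the hydroxymethyl group and a formal positive charge, and O8 has a formal negative charge.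

Geometries from B3LYP-D3(BJ)/def2-SVP; on them electronic energies in the gas phase, barriers from the minimum at the reactant end of the path. This step's barrier reads 44.7 kcal/mol at B3LYP-D3(BJ)/def2-SVP and 50.1 kcal/mol at ωB97M-V/def2-TZVP, a move by +5.4 kcal/mol. Its class, 33 steps computed alike, has a median of +4.0 kcal/mol for that change, with eight of ten from +2.6 kcal/mol to +5.7 kcal/mol: this step lies inside that span. The barrier at ωB97M-V/def2-TZVP of a next step computed alike is estimated by its barrier at B3LYP-D3(BJ)/def2-SVP with the class's median added, give or take 1.7 kcal/mol: the sum lay that near in eight of ten or more of the steps counted. Left as it stands, this step's 44.7 kcal/mol at B3LYP-D3(BJ)/def2-SVP lies 5.4 kcal/mol from its barrier at ωB97M-V/def2-TZVP; once the median is added the distance is 1.4 kcal/mol (the sum: 48.7 kcal/mol): within the allowance. This step belongs to the 33 steps counted.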